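The bonds to make and break can be read straight from `CC(C)O[C:2](/[CH:1]=[N:5]/C)=[CH:7]/[O:9][C:8](C)=O>>CC(C)O/[C:2](=[CH:1]/[N:5](C)[C:8](C)=O)[CH:7]=[O:9]`: N5-C8 forms and O9-C8 breaks, which takes the acetyl group off oxygen and puts it on nitrogen. C8 is the carbonyl carbon of that acetyl group, and it carries a methyl group and a carbonyl oxygen. The starting material is an open chain with an imine at one end and an enol acetate at the other. N5 carries a methyl group and is double-bonded to C1, a carbon with one hydrogen. C1 is joined to C2, and C2 holds an isopropoxy group through its oxygen. C2 is double-bonded to C7, another carbon with one hydrogen, and C7 holds O9, the oxygen that carries the acetyl group in the starting material. Along the chain, the double bonds change places: N5-C1 drops to a single bond, C1-C2 rises to a double bond, C2-C7 drops to a single bond and C7-O9 rises to a double bond. The product is an enamide in which N5 is now an amide nitrogen and C7 is an aldehyde carbon.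

As drawn, this reaction is a 1,5-shift of an acyl group from oxygen to nitrogen; a card (a summary in numbers, counted over reactions of one class) of that class is counted over 36 such reactions that we have computed ourselves; without exception they start from a 3-(methylimino)prop-1-enyl carboxylate, carbonate, carbamate or thiocarbonate, a 3-(methylimino)prop-1-enyl acetate with a group at position 2, a 3-iminoprop-1-enyl acetate with a carbon group other than methyl on nitrogen, or a 3-(methylimino)prop-1-enyl carboxylate with methyl at position 1 (the carbon that bears oxygen) and a carbon group at position 3 (the imine carbon). A barrier counts from the minimum at the reactant end of the path; all energies are electronic, at ωB97M-V/def2-TZVP//B3LYP-D3(BJ)/def2-SVP in the gas phase. Half of the card's barriers lie under 10.2 kcal/mol, half over it; the middle eight tenths reach from 7.3 kcal/mol to 15.5 kcal/mol. Tried on its own members, each left out in turn, the median of the others misses the calculated barrier by 2.1 kcal/mol on the mean; 58% of these estimates lie within two kcal/mol. The other members' median gives this reaction 10.1 kcal/mol. This reaction's barrier from the calculation itself is 12.6 kcal/mol. The range of eight in ten of the card's barriers has this one inside it. The estimate missed by 2.5 kcal/mol, too low; that is about as large as the card's mean error of 2.1 kcal/mol. At the saddle point, N5-C8: between 1.83 Å and 1.88 Å in eight of ten of the card's reactions, 1.84 Å by the card's estimate, 1.83 Å in the calculation; O9-C8: between 1.50 Å and 1.60 Å in eight of ten of the card's reactions, 1.54 Å by the card's estimate, 1.55 Å in the calculation.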